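`O=[c:5]1[o:3][n:8][c:2](-[c:7]2cccc(C3OCCO3)c2)[o:4]1`

What does this step do to the five-membered ring of the reactant, and how high is its barrier?

The ring carbon C2 carries an aryl ring, attached through its carbon C7, and the ring carbon C5 carries a carbonyl oxygen outside the ring. Next to C2 stand O4 and N8, the nitrogen being joined to C2 by the ring's double bond. Next to C5 stand O4 and O3, and O3 is bonded to N8, so the ring runs C5, O3, N8, C2, O4 and back to C5. On the aryl ring, in the position meta to C7, stands a dioxolane ring, attached through its acetal carbon. The reactant's five-membered ring consists of two carbons, two oxygens and one nitrogen. The step as drawn is `O=[c:5]1[o:3][n:8][c:2](-[c:7]2cccc(C3OCCO3)c2)[o:4]1>>O=[C:5]=[O:3].c1cc(C2OCCO2)c[c:7]([N:8]=[C:2]=[O:4])c1`.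

The changes can be read from the product side, atom by atom. One product holds C5, O3 and the carbonyl oxygen, and it is carbon dioxide. So C5-O4 breaks, N8-O3 breaks, and O3-C5 rises to a double bond. The other product is an aryl isocyanate, in which N8 stands between C7 and C2 and O4 is a terminal oxygen on C2. So C7-C2 breaks and C7-N8 forms: the aryl group has migrated from carbon to nitrogen. C2-O4 rises to a double bond, and C2 and N8 are joined by a double bond on both sides of the arrow. Three bonds break and one forms, all in the same step. The dioxolane ring is drawn unchanged on both sides. What remains is the height of the saddle point between these structures.

Each number in a solvent rests on single points at the gas-phase geometries, in electronic energy at B3LYP-D3(BJ)/def2-SVP, and is set against the gas phase; the barrier is counted from the minimum at the reactant end of the path; up to 0.5 kcal/mol counts as about the same. Between the ring compound and its two products the calculation finds a barrier of 42.0 kcal/mol in the gas phase. At C7 the neighbour on the reactant side is C2 and the neighbour on the product side is N8. For acetonitrile, the conductor-like model lowers the barrier by 0.6 kcal/mol; SMD lowers it by 0.8 kcal/mol. For toluene, the conductor-like model lowers the barrier by 0.3 kcal/mol; SMD lowers it by 0.3 kcal/mol: both count as about the same as in the gas phase. Between the two solvents in the conductor-like model the barrier differs by 0.3 kcal/mol, which counts as about the same. In the isocyanate the dioxolane ring stands meta to C7, as it does in the reactant. Charges are IAO charges. The labelled atoms are the ring atoms C5, O3, N8, C2 and O4 and the aryl carbon C7, and at them C7-N8 forms, C7-C2, N8-O3 and C5-O4 break, and C2-O4 and O3-C5 rise to double bonds. At the transition state the labelled atoms bear 0.36 e more charge, signs aside, than at the reactant end of the path. Take 100 steps computed alike whose labelled atoms bear over 0.10 e more charge, signs aside, at the transition state: acetonitrile in the conductor-like model lowers the barrier in 62 of them, leaves it about the same in 21 and raises it in 17; this step is among the 62 with the lower barrier; in SMD acetonitrile lowers this step's barrier.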